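`[CH:1]#[N+:6][NH-:5].CCOC(=O)/[CH:2]=[CH:3]/C`

The ring to watch has five atoms: C1, N6, N5, C3 and C2. The step as drawn: `[CH:1]#[N+:6][NH-:5].CCOC(=O)/[CH:2]=[CH:3]/C>>CCOC(=O)[C@@H:2]1[CH:1]=[N:6][NH:5][C@H:3]1C`. The step drawn here, read from left to right, is a 1,3-dipolar cycloaddition of a nitrile imine to an alkene.

Reactant side first, two molecules. The nitrile imine `[CH:1]#[N+:6][NH-:5]` is a chain of three heavy atoms, C1, N6 and N5. C1 carries one hydrogen and is drawn triple-bonded to N6. N6 has a formal plus charge; N5 has a formal minus charge and carries one hydrogen. The alkene `C/[CH:3]=[CH:2]/C(=O)OCC` is an ethyl ester. C2 bears the ester group and one hydrogen, C3 bears a methyl group and one hydrogen, and the ester and methyl groups are drawn trans across the C2-C3 double bond.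

Product side, one molecule: `CCOC(=O)[C@@H:2]1[CH:1]=[N:6][NH:5][C@H:3]1C`, neutral, with both formal charges gone. Two bonds are new here. C1-C2 forms between the carbon end of the nitrile imine and the ester-bearing carbon of the alkene. N5-C3 forms between the nitrogen end and the methyl-bearing carbon. No pair of labelled atoms comes apart. C2-C3 drops to a single bond. C1-N6, drawn triple in the nitrile imine, is drawn double in the product. C2 and C3 are both stereocentres in the product, each drawn with a defined configuration.

The two reaction energies told here are taken between the separate, relaxed molecules of the two sides, as the product side's energy less the reactant side's; the class is one in which two molecules become one; the geometries, the harmonic frequencies and the energies all come from one level, B3LYP-D3(BJ)/def2-SVP in the gas phase; 298.15 K, every species an ideal gas at 1 atm. The electronic reaction energy of this step, -60.4 kcal/mol, becomes -42.3 kcal/mol in free energy: the correction amounts to +18.1 kcal/mol. +13.7 kcal/mol is the entropy term by itself: two freely moving molecules have become one, which trades translation and rotation for vibration; zero-point energy and thermal enthalpy make up the other +4.4 kcal/mol of the correction. Class aside, over 22,021 computed steps in which two molecules become one, none larger than 28 non-hydrogen atoms, the corrections have their median at +18.1 kcal/mol; +16.1 kcal/mol to +19.7 kcal/mol holds four in five; so a step of no known class is estimated by its electronic reaction energy plus 18.1 kcal/mol, with 2.0 kcal/mol as the margin. That count is mostly of cycloadditions, though, and a whole class of any kind can lie outside its margin, often at about 15 kcal/mol. Set apart as this class, 324 counted steps show a median correction of +19.0 kcal/mol, with +18.1 kcal/mol to +20.4 kcal/mol for four in five; the step told here stands at the lower end of that range. The finer rule puts the reaction energy in free energy of a further step of the class at its electronic reaction energy plus 19.0 kcal/mol, margin 1.4 kcal/mol (how far that range reaches from its median); the two margins come from how far the corrections scatter; the error of the level itself is in neither. On this step the rule by the count of molecules gives -42.3 kcal/mol, which is the computed value to the tenth. By the class's rule the estimate is -60.4 kcal/mol plus 19.0 kcal/mol, or -41.4 kcal/mol: a gap of 0.9 kcal/mol to the computed -42.3 kcal/mol, inside that rule's margin of 1.4 kcal/mol; of the two the rule by the count of molecules lands nearer.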